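The reaction as drawn is `CO[C:8]1=[CH:9][CH2:1][CH2:6][CH:11]=[C:7]1C.[CH:3]#[CH:4]>>CO[c:8]1[cH:9][cH:1][cH:6][cH:11][c:7]1C.[CH2:3]=[CH2:4]`. Partner A is `CO[C:8]1=[CH:9][CH2:1][CH2:6][CH:11]=[C:7]1C`, which bears C1, H1, H6, C6, C7, C8, C9 and C11, and partner B is `[CH:3]#[CH:4]`, which bears C3 and C4.

Partner A holds a six-membered ring. In that ring C1 and C6 are neighbours, and each bears a hydrogen that moves: H1 on C1 and H6 on C6. C1 is joined to C9 and C6 to C11, and these two carbons belong to the ring double bonds C8-C9 and C11-C7. A methoxy group stands on C8 and a methyl group on C7, so neither group sits on a carbon that gives up a hydrogen. In partner B, C3 and C4 are joined by a triple bond and each bears one hydrogen.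

The step drawn here, read from left to right, is a transfer of two hydrogens from a cyclohexadiene to an alkyne, drawn as one step.

Which bonds have to change? H1-C1 and C6-H6 break, and H1-C3 and H6-C4 form. The triple bond C3-C4 drops to a double bond, and the ring of the product is drawn as a benzene ring that keeps the methoxy and methyl groups.

How long are these four bonds at the transition state? The optimised structure has H1-C3 at 1.51 Å and H6-C4 at 1.52 Å and H1-C1 at 1.26 Å and C6-H6 at 1.25 Å at the transition state.

How far has each bond come in its change? By bond order is meant the Wiberg bond order in the IAO basis, by charge the IAO charge, at B3LYP-D3(BJ)/def2-SVP. Among the bonds that break, the bond order of H1-C1 at the transition state, 0.61, and that of C6-H6, 0.61, are about the same. Among the bonds that form, the bond order of H1-C3 at the transition state, 0.32, and that of H6-C4, 0.31, are about the same. Over all four, on average the four forming and breaking bonds stand at 34% of their change in bond order at the transition state, and this is an early transition state.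

Does the path pause at an intermediate, with one hydrogen moving ahead of the other? The path runs in one stage. For the bonds that break, along the path H1-C1 and C6-H6 change together, and for the bonds that form, along the path H1-C3 and H6-C4 change together.

Which partner gives electrons? In the calculation, partner A has given up 0.13 e of charge at the transition state, and partner B has taken up 0.13 e of charge at the transition state.

What does it cost to bend each partner into shape? The level is ωB97M-V/def2-TZVP//B3LYP-D3(BJ)/def2-SVP in the gas phase, the energies are given in electronic energy and a barrier is counted from the separated molecules, unless something else is named. For the bending, the electronic distortion energy of partner A at B3LYP-D3(BJ)/def2-SVP in the gas phase, 23.7 kcal/mol, is larger than that of partner B, 14.2 kcal/mol. Against this cost stands an electronic interaction energy of -14.5 kcal/mol between the two distorted partners at the transition state at B3LYP-D3(BJ)/def2-SVP in the gas phase.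

How high is the barrier, and where does the step end? The calculation gives a 34.5 kcal/mol barrier in electronic energy above the separated molecules at ωB97M-V/def2-TZVP//B3LYP-D3(BJ)/def2-SVP in the gas phase. The step closes with a reaction energy that comes to -48.9 kcal/mol in electronic energy between the separate, relaxed molecules of the two sides at ωB97M-V/def2-TZVP//B3LYP-D3(BJ)/def2-SVP in the gas phase.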